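How does this open molecule close to a ring, bond by bond?

Let us begin with the drawing itself: `Fc1ccc([C:8](=[CH2:5])[N-:7][N+:1]#[C:9]c2ccccc2)cc1>>Fc1ccc([C:8]2=[N:7][N:1]=[C:9](c3ccccc3)[CH2:5]2)cc1`. C8 carries the para-fluorophenyl group and has two other neighbours: N7, through a single bond, and the methylene end C5, through a double bond. C9, at the other end, carries the plain phenyl group and is triple-bonded to N1. N1 is joined to N7, so C5, C8, N7, N1 and C9 make an open chain of five atoms with an aryl group on each of C8 and C9. N7 is drawn with a minus sign and N1 with a plus sign; the drawing on the right carries neither sign. The two hydrogens on C5 stay on C5 in both drawings.

C5 and C9 are the two ends of the chain, so joining them closes a ring. The drawn product holds a five-membered ring. In that ring, C8 and C9 each keep their aryl group, and N7 and N1 stand next to each other. The one new bond is C9-C5. Around it the drawn bonds shift as well: N7-C8 rises to a double bond, C9-N1 drops to a double bond, and C8-C5 drops to a single bond. As drawn, from left to right, this step is a 1,5-electrocyclisation of an N-vinyl nitrile imine.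

Now we can walk along the path, and two conventions come with it. Unless something else is named, an energy here is an electronic energy at B3LYP-D3(BJ)/def2-SVP in the gas phase, and a barrier is counted from the minimum at the reactant end of the path. The bond orders are of Wiberg's kind, in the IAO basis and the charges are IAO charges.

Take the new bond, C9-C5, and watch the distance between its two atoms. 3% into the stretch of the path in which the bonds change, the electronic energy at B3LYP-D3(BJ)/def2-SVP in the gas phase stands at 12.1 kcal/mol above the minimum at the reactant end of the path; C9-C5 is 2.71 Å long (bond order 0.12).

Where does the transition state lie? The transition state lies at 31% of the stretch of the path in which the bonds change.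

How high does it stand? The calculation finds a 15.8 kcal/mol barrier in electronic energy above the minimum at the reactant end of the path at B3LYP-D3(BJ)/def2-SVP in the gas phase. Beside that stands a 12.7 kcal/mol barrier in electronic energy above the minimum at the reactant end of the path at ωB97M-V/def2-TZVP//B3LYP-D3(BJ)/def2-SVP in the gas phase.

How far has the bond change come at that point? Judged by how far the bond change has come at the transition state, 26% (under 40% early, over 60% late), the transition state is early; the per cent of the stretch says where it lies on the way, which is another measure. The path runs in one stage.

At what point on the stretch is C9-C5 half changed? C9-C5 is half changed at 49% of the stretch of the path in which the bonds change.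

Look once again at C9-C5. 96% into the stretch of the path in which the bonds change, the electronic energy at B3LYP-D3(BJ)/def2-SVP in the gas phase stands at 21.9 kcal/mol below the minimum at the reactant end of the path; C9-C5 is 1.69 Å long (bond order 0.94). The point at 96% of that stretch is not the path's end: its energy stands 20.5 kcal/mol above the minimum at the product end of the path. For the whole step, the calculation gives a -42.4 kcal/mol reaction energy in electronic energy between the minima at the two ends of the path at B3LYP-D3(BJ)/def2-SVP in the gas phase. On the same geometries the more reliable ωB97M-V/def2-TZVP gives this step a reaction energy of -52.7 kcal/mol.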